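Trust nothing that cannot be read off the drawing, and begin with what sits on the reacting atoms. In `CC(=O)/[CH:7]=[N+:4](/C)[O-:2]`, C7 carries an acetyl group and one hydrogen, N4 carries a methyl group and the formal positive charge, and O2 carries the formal negative charge. In `O=C/[CH:3]=[CH:6]/C(F)(F)F`, C3 carries a formyl group, C6 carries a trifluoromethyl group, and each of these two alkene carbons carries one hydrogen. The whole step is drawn as `CC(=O)/[CH:7]=[N+:4](/C)[O-:2].O=C/[CH:3]=[CH:6]/C(F)(F)F>>CC(=O)[C@@H:7]1[N:4](C)[O:2][C@@H:3](C=O)[C@@H:6]1C(F)(F)F`.

The step drawn here, read from left to right, is a 1,3-dipolar cycloaddition of a nitrone to an alkene.

Read the two sides against each other. C7 must bond to C6 and O2 must bond to C3, so two new bonds form and a five-membered ring closes through N4. C7-N4 drops to a single bond, and C6-C3 drops to a single bond. N4-O2 is drawn single on both sides. The acetyl group stays on C7, the formyl group on C3, the trifluoromethyl group on C6 and the methyl group on N4. The calculation follows the endo transition state, with the formyl group as the reference group, and there the reacting atoms form a ring of five atoms.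

Energies and distances lie outside the drawing, and from here on each claim rests on the calculation. Energies are given in electronic energy at B3LYP-D3(BJ)/def2-SVP in the gas phase and a barrier is counted from the complex of the two partners, unless something else is named. By bond order is meant the Wiberg bond order in the IAO basis, by charge the IAO charge.

Take C7 and C6, then O2 and C3. What separates each pair at the opening point of the stretch? Once 3% of the stretch of the path in which the bonds change lies behind, the electronic energy at B3LYP-D3(BJ)/def2-SVP in the gas phase has come to 4.8 kcal/mol above the complex of the two partners; C7-C6 measures 2.72 Å (bond order 0.07), O2-C3 measures 2.55 Å (0.06).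

Where does the transition state lie? The transition state comes at 51% of the stretch of the path in which the bonds change. And how high does it stand? The calculation assigns it a barrier of 13.9 kcal/mol at B3LYP-D3(BJ)/def2-SVP in the gas phase, in electronic energy, above the complex of the two partners. Beside that barrier stands a barrier of 17.2 kcal/mol at ωB97M-V/def2-TZVP//B3LYP-D3(BJ)/def2-SVP in the gas phase, in electronic energy, above the complex of the two partners.

How far have C7-C6 and O2-C3 come at that saddle point, counted in bond order? At the transition state the two forming bonds stand, on average, at 41% of their change in bond order; under 40% counts as early and over 60% as late, so it is central; the per cent of the stretch measures something else, the place on the way. Which of the two is in front there? At the transition state, C7-C6 is further along than O2-C3.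

Do C7-C6 and O2-C3 change together or one after the other? Along the path C7-C6 changes before O2-C3. At what point of the stretch does each reach the middle of its change? C7-C6 reaches half of its change at 50% of the stretch of the path in which the bonds change, and O2-C3 reaches half of its change at 68% of that stretch. Along the path the bonds change in one stage.

Then look at C7-C6 and O2-C3 once more. What do the two distances say near the close of the stretch? Once 98% of the stretch of the path in which the bonds change lies behind, the electronic energy at B3LYP-D3(BJ)/def2-SVP in the gas phase has come to 5.7 kcal/mol below the complex of the two partners; C7-C6 measures 1.59 Å (bond order 0.91), O2-C3 measures 1.56 Å (0.85). At 98% of that stretch the path is not yet at its end: the energy there lies 7.9 kcal/mol above the minimum at the product end of the path. The step has a -13.6 kcal/mol reaction energy at B3LYP-D3(BJ)/def2-SVP in the gas phase, in electronic energy, between the minima at the two ends of the path. With the geometries unchanged, a better level, ωB97M-V/def2-TZVP, gives this step a reaction energy of -22.7 kcal/mol.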